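`[CH:2]#[N+:8][CH2-:5].CC(C)OC[C:1]#[CH:4]>>CC(C)OC[C:1]1=[CH:4][CH2:5][N:8]=[CH:2]1`

`[CH:2]#[N+:8][CH2-:5].COC(=O)CC[C:1]#[CH:4]>>COC(=O)CC[C:1]1=[CH:4][CH2:5][N:8]=[CH:2]1`

The two reactions drawn here belong to one class: read from left to right, each is a 1,3-dipolar cycloaddition of a nitrile ylide to an alkyne.

What stays the same in both reactions is the nitrile ylide, a three-atom chain of C2, N8 and C5. C2 carries one hydrogen and is triple-bonded to N8, which holds the formal positive charge; C5 is a methylene end with the formal negative charge. The partner is a terminal alkyne in both cases: C4 is the end carbon with its hydrogen, and C1 is the inner carbon with the side chain. Two bonds form, C2-C1 and C5-C4, and no bond breaks as drawn. The C1-C4 triple bond drops to a double bond. The one change sits in the side chain on C1. That chain starts with a methylene next to C1 in both reactions, and the varied group stands on this methylene, one carbon away from the atom that gains a bond. In the isopropoxy member it is an isopropoxy group, joined through its oxygen. In the (methoxycarbonyl)methyl member it is a second methylene carrying a methyl ester. Each product is a five-membered ring of four carbons and one nitrogen. In it C5 is a methylene and C2 is double-bonded to N8, with the side chain still on C1.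

Every barrier below is computed at B3LYP-D3(BJ)/def2-SVP in the gas phase; each structure is optimised at B3LYP-D3(BJ)/def2-SVP, and the harmonic frequencies are computed on it at the same level; which barrier is the lower is said only for gaps over 1.0 kcal/mol; either member's barrier starts from the separated molecules; the free energies are for 298.15 K, each molecule taken as an ideal gas at 1 atm; at the saddle point the two molecules move as one: of two molecules' translation and rotation only one molecule's is left, and the free energy counts that loss where the electronic energy does not. In electronic energy the calculation gives 4.7 kcal/mol for the isopropoxy member and 6.3 kcal/mol for the (methoxycarbonyl)methyl member; between the two lies a gap of 1.6 kcal/mol, the isopropoxy member being the lower. For the isopropoxy member the barrier in free energy is 17.3 kcal/mol, for the (methoxycarbonyl)methyl member it is 19.9 kcal/mol, a gap of 2.6 kcal/mol with the isopropoxy member as the lower. The change from electronic energy to free energy moves the isopropoxy member's barrier by +12.6 kcal/mol and the (methoxycarbonyl)methyl member's by +13.6 kcal/mol; the gap between the two, counted as the (methoxycarbonyl)methyl member's barrier less the isopropoxy member's, changes from +1.6 kcal/mol to +2.6 kcal/mol, by 1.0 kcal/mol. Taking the counted pairs of the class together, 136 pairs of 153 reactions, by size, the median move is 12.6 kcal/mol for a barrier and 0.5 kcal/mol for a gap, and eight gaps of ten move by 1.1 kcal/mol or less; the order that is called in electronic energy, in 99 pairs, stands in free energy in 86, is turned round in 1 and is too close to call in 12; the count holds this pair too. Should a further pair of this class come up, the gap in free energy is estimated as the gap in electronic energy, plus or minus 1.1 kcal/mol in eight cases of ten; a single barrier is another matter: its median move, 12.6 kcal/mol, is at least twice the gap's, 0.5 kcal/mol; what is counted is how the change of the kind of energy carries through a pair, not the error of the harmonic treatment. For this pair the gap's move is 1.0 kcal/mol: within the 1.1 kcal/mol of eight in ten; the pair's order holds: the isopropoxy member has the lower barrier in electronic energy and in free energy.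

How often such an estimate holds was counted on some computed cases of the class; for further cases it may hold less often.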